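`C[Se:2]c1ccccn1.C1CC1[C:9](=[O:5])[O:6][OH:8]`

Se2-O8 has to form, H8-O5 has to form, and O8-H8 and O8-O6 have to break: `C[Se:2]c1ccccn1.C1CC1[C:9](=[O:5])[O:6][OH:8]>>C[Se@:2](c1ccccn1)=[O:8].C1CC1[C:9]([OH:5])=[O:6]`. That makes two bonds formed and two broken. Let me read the structures. Se2 carries a methyl group and a pyridine ring, bonded at the carbon next to the ring nitrogen. C9 carries a three-membered carbon ring, the carbonyl oxygen O5 and the oxygen O6. O6 is bonded to O8, and O8 holds H8. Now I trace the atoms. O8 leaves O6 and lands on Se2. H8 leaves O8 and lands on O5. C9-O5 drops to a single bond. O6-C9 rises to a double bond. As drawn, from left to right, this step is an oxidation of a selenide to the selenoxide by a peracid.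

I work with one set of structures: the saddle point and the minima on both sides, optimised at B3LYP-D3(BJ)/def2-SVP in the gas phase. Every other level is a single point on those structures. Two questions are open. How high is the barrier at each level? How far does each barrier lie from the one at the geometry's own level? Unless something else is named, an energy here is an electronic energy at B3LYP-D3(BJ)/def2-SVP in the gas phase and a barrier is counted from the complex of the two partners.

I start at home, where the calculation gives a 12.8 kcal/mol barrier above the complex of the two partners, in electronic energy at B3LYP-D3(BJ)/def2-SVP in the gas phase. I take the remaining levels one functional after another, one basis set after another. My next entry is a 9.7 kcal/mol barrier above the complex of the two partners, in electronic energy at B3LYP/def2-SVP//B3LYP-D3(BJ)/def2-SVP in the gas phase. Then I write down an 8.5 kcal/mol barrier above the complex of the two partners, in electronic energy at B3LYP/6-31G(d)//B3LYP-D3(BJ)/def2-SVP in the gas phase. The next level brings an 11.5 kcal/mol barrier above the complex of the two partners, in electronic energy at B3LYP-D3(BJ)/6-31G(d)//B3LYP-D3(BJ)/def2-SVP in the gas phase. I move to another functional and note a 21.8 kcal/mol barrier above the complex of the two partners, in electronic energy at ωB97X-D/def2-SVP//B3LYP-D3(BJ)/def2-SVP in the gas phase. My final barrier is a 23.8 kcal/mol barrier above the complex of the two partners, in electronic energy at M06-2X/def2-TZVP//B3LYP-D3(BJ)/def2-SVP in the gas phase.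

Now the reaction energies, in the order I just used. At home, the step has a reaction energy of -36.2 kcal/mol between the minima at the two ends of the path, in electronic energy at B3LYP-D3(BJ)/def2-SVP in the gas phase. My next entry is a reaction energy of -37.1 kcal/mol between the minima at the two ends of the path, in electronic energy at B3LYP/def2-SVP//B3LYP-D3(BJ)/def2-SVP in the gas phase. Then I write down a reaction energy of -34.5 kcal/mol between the minima at the two ends of the path, in electronic energy at B3LYP/6-31G(d)//B3LYP-D3(BJ)/def2-SVP in the gas phase. The next level brings a reaction energy of -33.6 kcal/mol between the minima at the two ends of the path, in electronic energy at B3LYP-D3(BJ)/6-31G(d)//B3LYP-D3(BJ)/def2-SVP in the gas phase. I note a reaction energy of -36.0 kcal/mol between the minima at the two ends of the path, in electronic energy at ωB97X-D/def2-SVP//B3LYP-D3(BJ)/def2-SVP in the gas phase. The final entry is a reaction energy of -39.6 kcal/mol between the minima at the two ends of the path, in electronic energy at M06-2X/def2-TZVP//B3LYP-D3(BJ)/def2-SVP in the gas phase.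

That leaves the second question, and I keep my order for it. Taking the levels in turn, going from B3LYP-D3(BJ)/def2-SVP to B3LYP/def2-SVP//B3LYP-D3(BJ)/def2-SVP, in electronic energy in the gas phase, lowers the barrier, counted from the complex of the two partners, by 3.1 kcal/mol. Next, going from B3LYP-D3(BJ)/def2-SVP to B3LYP/6-31G(d)//B3LYP-D3(BJ)/def2-SVP, in electronic energy in the gas phase, lowers the barrier, counted from the complex of the two partners, by 4.3 kcal/mol. Staying on my list, going from B3LYP-D3(BJ)/def2-SVP to B3LYP-D3(BJ)/6-31G(d)//B3LYP-D3(BJ)/def2-SVP, in electronic energy in the gas phase, lowers the barrier, counted from the complex of the two partners, by 1.3 kcal/mol. With the next functional, going from B3LYP-D3(BJ)/def2-SVP to ωB97X-D/def2-SVP//B3LYP-D3(BJ)/def2-SVP, in electronic energy in the gas phase, raises the barrier, counted from the complex of the two partners, by 9.0 kcal/mol. And for the final entry, going from B3LYP-D3(BJ)/def2-SVP to M06-2X/def2-TZVP//B3LYP-D3(BJ)/def2-SVP, in electronic energy in the gas phase, raises the barrier, counted from the complex of the two partners, by 11.0 kcal/mol. M06-2X/def2-TZVP puts the barriers of this class too high, and here B3LYP-D3(BJ)/def2-SVP happens to be the better guide: in the gas phase it gives this step an electronic barrier of 12.8 kcal/mol above the complex of the two partners.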